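This case opens at the reactant end of the path, with the reactant `C=CC[B-](F)(F)[N+](=C)Cc1cccnc1` and the reaction as drawn: `F[B-:2](F)([CH2:8][CH:1]=[CH2:7])[N+:5](Cc1cccnc1)=[CH2:9]>>F[B:2](F)[N:5](Cc1cccnc1)[CH2:9][CH2:7][CH:1]=[CH2:8]`. The step drawn here, read from left to right, is a transfer of the allyl group from boron to the imine carbon within the adduct of an allylborane with an imine, over a ring of six, giving an aminoborane.

In the reactant, B2 carries two fluorine atoms, the methylene carbon C8 of the allyl chain, and N5, and it bears the formal negative charge. N5 bears the formal positive charge. It is doubly bonded to the methylene carbon C9, and a further methylene group links it to the pyridine ring. The allyl chain runs from C8 through C1 to the terminal carbon C7, with its double bond between C1 and C7. C7 and C9 are not bonded to each other in this structure, and each stands at the end of a double bond.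

Setting the two sides of the drawing against each other, C7-C9 forms and C8-B2 breaks. C1-C8 rises to a double bond, C7-C1 drops to a single bond, and N5-C9 drops to a single bond. In the drawn product B2 and N5 carry no formal charge, the chain stands on C9 through C7, and C8 is the terminal carbon of the alkene. The reacting atoms C9, N5, B2, C8, C1 and C7 make up a ring of six, and at the transition state that ring is a chair.

Numbers enter from this point on. Here the level is B3LYP-D3(BJ)/def2-SVP in the gas phase, energies are told in electronic energy and a barrier is measured from the minimum at the reactant end of the path, save where something else is named. The bond orders are of Wiberg's kind, in the IAO basis.

Where on the path does the transition state lie? The transition state comes at 40% of the stretch of the path in which the bonds change.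

What do C7-C9 and C8-B2 show at that place? The point at 40% of the stretch of the path in which the bonds change has an electronic energy at B3LYP-D3(BJ)/def2-SVP in the gas phase of 5.5 kcal/mol above the minimum at the reactant end of the path, with 2.11 Å for C7-C9 (bond order 0.43), 1.79 Å for C8-B2 (0.62).

How much of the bond change has been made there? The two forming and breaking bonds have made 35% of their change in bond order at the transition state, on average: by that measure (under 40% early, over 60% late) it is early; where it lies on the way, in per cent of the stretch, is another measure.

How high is the climb? The calculation finds a barrier that comes to 5.5 kcal/mol in electronic energy above the minimum at the reactant end of the path at B3LYP-D3(BJ)/def2-SVP in the gas phase. Beside that figure stands a barrier that comes to 9.2 kcal/mol in electronic energy above the minimum at the reactant end of the path at ωB97M-V/def2-TZVP//B3LYP-D3(BJ)/def2-SVP in the gas phase.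

The path has a single stage.

What do C7-C9 and C8-B2 show farther along the path? The point at 75% of the stretch of the path in which the bonds change has an electronic energy at B3LYP-D3(BJ)/def2-SVP in the gas phase of 11.1 kcal/mol below the minimum at the reactant end of the path, with 1.61 Å for C7-C9 (bond order 0.92), 2.17 Å for C8-B2 (0.20). From the point at 75% of that stretch the energy has 13.6 kcal/mol yet to fall to the minimum at the product end of the path. The step has a reaction energy of -24.7 kcal/mol in electronic energy between the minima at the two ends of the path at B3LYP-D3(BJ)/def2-SVP in the gas phase.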